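Notes to self on this rearrangement, starting from what the drawing shows. The reactant is `Fc1ccc([C:9]([CH2:5][O:1][CH:4]=[CH2:6])=[CH2:8])cc1`. O1 is an ether oxygen with a vinyl group on one side (C4 double-bonded to the terminal methylene C6) and the methylene C5 on the other. C5 hangs on C9, and C9 carries two further things: a double bond to the terminal methylene C8 and the para-fluorophenyl ring. The aryl group therefore sits on the middle carbon of the allyl part, on an atom that neither makes nor gives up a sigma bond. The fluorine is at the other end of the benzene ring, away from every reacting atom.

The product is `Fc1ccc([C:9](=[CH2:5])[CH2:8][CH2:6][CH:4]=[O:1])cc1`. Comparing the two drawings gives the bookkeeping. C6-C8 forms, joining the two terminal methylene carbons. O1-C5 breaks. C4-O1 rises to a double bond, so an aldehyde appears. C5-C9 rises to a double bond, while C6-C4 drops to a single bond and C9-C8 drops to a single bond. The aryl group ends up again on an alkene carbon, only the double bond now points to C5. Going round O1, C4, C6, C8, C9, C5 and back to O1 closes a loop, and in the optimised saddle point the reacting atoms form a ring of six atoms with a chair shape.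

Questions to carry along the path. Is there one stage or an intermediate on the way? Where on the path is the transition state? At that point, how does the making of C6-C8 stand against the breaking of O1-C5? How high is the barrier?

Conventions, so I do not mix things up later: the charges are IAO charges and the bond orders are of Wiberg's kind, in the IAO basis. Also, what follows is electronic energy at B3LYP-D3(BJ)/def2-SVP in the gas phase wherever nothing else is named, with each barrier counted from the minimum at the reactant end of the path.

On the overall shape, the path has a single stage.

Now walk it from the reactant end, watching the distance between the two methylene ends and the ether bond on the allyl side. On the way up, 25% into the stretch of the path in which the bonds change, the electronic energy at B3LYP-D3(BJ)/def2-SVP in the gas phase stands at 21.8 kcal/mol above the minimum at the reactant end of the path; C6-C8 is 2.45 Å long (bond order 0.17), O1-C5 is 1.72 Å long (0.67).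

Next thing to locate is the top. In the calculation, the transition state lies at 40% of the stretch of the path in which the bonds change, and judged by how far the bond changes have come, the transition state is central. For the two sigma bonds there, at the transition state, C6-C8 is less advanced than O1-C5. The midpoints of the two changes can be placed as well: O1-C5 reaches half of its change at 40% of the stretch of the path in which the bonds change, and C6-C8 reaches half of its change at 53% of that stretch.

The height of that top is a barrier of 25.2 kcal/mol in electronic energy above the minimum at the reactant end of the path at B3LYP-D3(BJ)/def2-SVP in the gas phase. A single point on the same geometry yields a barrier of 29.4 kcal/mol in electronic energy above the minimum at the reactant end of the path at ωB97M-V/def2-TZVP//B3LYP-D3(BJ)/def2-SVP in the gas phase.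

Past the top, the same two distances are what to look at, now on the product side where the aldehyde and the new alkene are taking form: 74% into the stretch of the path in which the bonds change, the electronic energy at B3LYP-D3(BJ)/def2-SVP in the gas phase stands at 11.4 kcal/mol above the minimum at the reactant end of the path; C6-C8 is 1.93 Å long (bond order 0.75), O1-C5 is 2.22 Å long (0.12).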